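Which groups sit on the reacting atoms in `Clc1ccccc1[N+:5](=[CH2:6])[CH-:4]/[CH:9]=[CH:1]\[CH3:2]>>Clc1ccccc1[N:5]([CH3:6])/[CH:4]=[CH:9]\[CH:1]=[CH2:2]`? On the left, C2 is a methyl carbon, and H2 is one of its three hydrogens. C6 is a methylene carbon, doubly bonded to N5. N5 carries a formal positive charge and a chlorophenyl ring, with the chlorine ortho to N5. C4, bonded to N5, carries a formal negative charge and one hydrogen.

As drawn, from left to right, this step is a [1,6] shift of hydrogen from a methyl group, cis to the dipole on the far carbon of the vinyl group, to the methylene end of a vinyl azomethine ylide, giving an N-methyl-1-aminodiene.

What is the molecule on each side? The left one is the ylide, with formal charges on N5 and C4 and with C1-C9 as its carbon-carbon double bond. The right one is the diene, an uncharged molecule with two carbon-carbon double bonds, and N5 in it is a neutral amine nitrogen.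

Which bonds to hydrogen change? One forms and one breaks: H2-C6 is new on the right, and H2-C2 is gone. C6 becomes a methyl carbon, and C2 becomes the methylene end of the diene.

Which bonds between heavier atoms change in the drawing? N5-C6 drops to a single bond, and so does C1-C9. C2-C1 rises to a double bond, and so does C9-C4. That new double bond C9-C4 is drawn cis, with N5 and C1 as the groups on the same side.

A reaction energy here is the product side's energy less the reactant side's, taken between the reactant and the product, each at its lowest located minimum; the level is B3LYP-D3(BJ)/def2-SVP in the gas phase, for geometries and harmonic frequencies too; throughout this class one molecule becomes another.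

For this step the calculation gives a reaction energy of -26.1 kcal/mol in electronic energy and of -24.9 kcal/mol with zero-point energy: its correction is +1.2 kcal/mol.

The correction is a change in zero-point energy, the energy that every vibration keeps even at absolute zero: as many molecules leave as entered, and what changes is how stiff the vibrations are.

Whatever the class, over 17,607 computed steps in which one molecule becomes another, the largest with 26 non-hydrogen atoms, 0.0 kcal/mol is the median correction, and from -0.9 kcal/mol to +1.9 kcal/mol lie four in five; without a class to go by, the rule by the count of molecules gives the estimate: the electronic reaction energy itself, with a margin of 1.9 kcal/mol.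

For the 127 steps counted in this class alone the correction has a median of +1.0 kcal/mol and spans +0.6 kcal/mol to +1.6 kcal/mol in four cases of five; the step told here stands inside that range.

With the class known, add 1.0 kcal/mol to a further step's electronic reaction energy to get the one with zero-point energy, with a margin of 0.6 kcal/mol, and at least four in five of the counted corrections lie that near the median; what the margin covers is the correction's spread, not the error of a reaction energy; this class's margin exceeds half of its median correction (0.6 kcal/mol against 1.0 kcal/mol): four in five counted steps are corrected the same way, by anything from +0.6 kcal/mol to +1.6 kcal/mol, so the class's rule gives the sign rather than the amount.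

Here the rule by the count of molecules leaves -26.1 kcal/mol as it stands, and the calculation gives -24.9 kcal/mol: a gap of 1.2 kcal/mol, inside that rule's margin of 1.9 kcal/mol.

By the class's rule the estimate is -26.1 kcal/mol plus 1.0 kcal/mol, or -25.1 kcal/mol: a gap of 0.2 kcal/mol to the computed -24.9 kcal/mol, inside that rule's margin of 0.6 kcal/mol; here the class's rule comes nearer.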